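`CC/[CH:7]=[N+:1](/C)[O-:5].FC[C:3]#[CH:9]>>CC[C@@H:7]1[N:1](C)[O:5][C:3](CF)=[CH:9]1`

`C=C/[CH:7]=[N+:1](/C)[O-:5].FC[C:3]#[CH:9]>>C=C[C@H:7]1[N:1](C)[O:5][C:3](CF)=[CH:9]1`

Each of the two reactions drawn here, read from left to right, is a 1,3-dipolar cycloaddition of a nitrone to an alkyne.

In both reactions the alkyne is the same molecule: a terminal alkyne whose inner carbon C3 carries a fluoromethyl group and whose end carbon C9 carries one hydrogen. The core of the nitrone is also shared: C7 is double-bonded to N1, N1 carries a methyl group and a formal positive charge, and O5, singly bonded to N1, carries a formal negative charge. Two bonds form in each reaction, C7-C9 and O5-C3, and no bond is drawn as breaking. C7-N1 drops to a single bond, and C9-C3 drops to a double bond. The one group that is changed sits on C7, an atom that gains a bond: in the ethyl member it is an ethyl group, and in the vinyl member it is a vinyl group, whose carbon-carbon double bond is drawn unchanged in the product. Each product is an uncharged five-membered ring of C7, N1, O5, C3 and C9, with the varied group on C7, the methyl group on N1 and the fluoromethyl group on C3.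

No lower barrier is named where the two lie within 1.0 kcal/mol; both levels are asked on one set of geometries, optimised at B3LYP-D3(BJ)/def2-SVP; all barriers here are electronic energies in the gas phase; a barrier means, for both members, the height above the separated molecules.

At B3LYP-D3(BJ)/def2-SVP one finds a barrier of 5.6 kcal/mol for the ethyl member and of 8.0 kcal/mol for the vinyl member; the gap is 2.4 kcal/mol, and the lower barrier is the ethyl member's.

At B3LYP-D3(BJ)/def2-TZVP the calculation gives 10.2 kcal/mol for the ethyl member and 12.8 kcal/mol for the vinyl member; between the two lies a gap of 2.6 kcal/mol, the ethyl member being the lower.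

Going from B3LYP-D3(BJ)/def2-SVP to B3LYP-D3(BJ)/def2-TZVP, the barrier of the ethyl member moves by +4.6 kcal/mol, that of the vinyl member by +4.8 kcal/mol; the gap between the two, counted as the vinyl member's barrier less the ethyl member's, changes from +2.4 kcal/mol to +2.6 kcal/mol, by 0.2 kcal/mol.

Taking the counted pairs of the class together, 266 pairs of 274 reactions, the same change of level moves a barrier by 4.9 kcal/mol in the median and a pair's gap by 0.4 kcal/mol, sizes without sign; eight of ten gaps move by 0.8 kcal/mol or less; the order that is called at B3LYP-D3(BJ)/def2-SVP, in 183 pairs, stands at B3LYP-D3(BJ)/def2-TZVP in 165, is turned round in none and is too close to call in 18; the count holds this pair too.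

Turning to a further pair of the class, the gap at B3LYP-D3(BJ)/def2-TZVP is estimated as the gap at B3LYP-D3(BJ)/def2-SVP, plus or minus 0.8 kcal/mol in eight cases of ten; a barrier by itself moves by 4.9 kcal/mol in the median, at least twice as far as a gap (0.4 kcal/mol); what is counted is how the change of level carries through a pair, not the error of either level.

Worked on this pair: a move of 0.2 kcal/mol, within the 0.8 kcal/mol that eight of ten keep; the ethyl member has the lower barrier at B3LYP-D3(BJ)/def2-SVP and at B3LYP-D3(BJ)/def2-TZVP alike: the order holds.

How often such an estimate holds was counted on some computed cases of the class; for further cases it may hold less often.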